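Question: which bonds change, and between which atoms, in the step `C[C:3](C)=[O+:6][O-:4].CC(C)C[NH2:7]>>CC(C)C[NH:7][C:3](C)(C)[O:6][OH:4]`?

As drawn, from left to right, this step is an addition of an N-H bond across a carbonyl oxide.

C3 bears two methyl groups and no hydrogen, and it is double-bonded to O6. O6 carries a formal positive charge and is bonded to the terminal oxygen O4, which carries a formal negative charge. These atoms make up the carbonyl oxide `CC(C)=[O+][O-]`. Its partner, `CC(C)C[NH2:7]`, is an amine: N7 bears two hydrogens, one of them H7, and a methylene group, which is attached to a carbon bearing two methyl groups and one hydrogen.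

The product side shows one neutral molecule, the hydroperoxide `CC(C)C[NH:7][C:3](C)(C)[O:6][OH:4]`. The new bond C3-N7 joins the amine nitrogen to the former carbonyl carbon. H7 passes from N7 to O4, where O4-H7 is a new bond and N7-H7 is gone. C3-O6 drops to a single bond. In the product, C3 bears two methyl groups, N7 and O6. N7 bears one hydrogen, the methylene group and C3. O4 ends a hydroperoxy group attached to C3 through O6, and neither oxygen carries a formal charge.

One set of geometries, optimised at B3LYP-D3(BJ)/def2-SVP, serves both levels; each reaction energy is taken between the separate, relaxed molecules of the two sides; the energies are electronic, in the gas phase. This step's reaction energy is -43.4 kcal/mol at B3LYP-D3(BJ)/def2-SVP and -35.9 kcal/mol at B3LYP-D3(BJ)/def2-TZVP, a shift of +7.5 kcal/mol. Over 41 counted steps of this class, the median shift is +8.1 kcal/mol, with eight of ten between +7.1 kcal/mol and +9.2 kcal/mol; not among those counted, this step lies inside that span. Given a further step of the class, the class's rule gives that step's reaction energy at B3LYP-D3(BJ)/def2-TZVP as the one at B3LYP-D3(BJ)/def2-SVP plus 8.1 kcal/mol; 1.1 kcal/mol is the margin, that span's farthest reach from its median; it is the shift's spread that the margin measures: how near either level comes to the true value is another matter. This step by the rule: -43.4 kcal/mol plus 8.1 kcal/mol comes to -35.3 kcal/mol; the value computed at B3LYP-D3(BJ)/def2-TZVP is -35.9 kcal/mol, a gap of 0.6 kcal/mol, inside the margin; without the median shift the two values lie 7.5 kcal/mol apart. B3LYP-D3(BJ)/def2-TZVP puts this step's reaction energy too high: on the same geometries ωB97M-V/def2-TZVP gives -43.8 kcal/mol.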